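`CNC(=O)[CH2:3][CH2:7][Se@:6](C)=[O:1]`

The bonds at stake are H3-O1, H3-C3 and C7-Se6, in `CNC(=O)[CH2:3][CH2:7][Se@:6](C)=[O:1]>>CNC(=O)[CH:3]=[CH2:7].C[Se:6][OH:1]`. The step drawn here, read from left to right, is a selenoxide syn elimination.

What is the starting molecule? It is a selenoxide on a two-carbon chain. Se6 bears a methyl group, O1 on a drawn double bond, and C7, a methylene carbon joined to C3. C3 is also a methylene carbon, with H3 as one of its hydrogens, and it bears the carbonyl carbon of an amide whose nitrogen carries a methyl group and a hydrogen.

Which bonds are new, and which are gone? H3 passes from C3 to O1: H3-O1 forms and H3-C3 breaks. C7-Se6 breaks as well, and C3-C7 rises to a double bond.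

What stands on the product side? Two molecules stand there. One is the unsaturated amide `[CH2:7]=[CH:3]C(=O)NC`, with C7 as its terminal methylene carbon and C3 bearing the carbonyl carbon. The other is `C[Se:6][OH:1]`, in which Se6 bears a methyl group and O1, now on a single bond, and O1 bears the former H3.

The geometries come from B3LYP-D3(BJ)/def2-SVP and stay the same at both levels; the comparison is of electronic energies in the gas phase; reaction energies are differences between the separate, relaxed molecules of the two sides. For this step the calculation gives a reaction energy of -0.1 kcal/mol at B3LYP/def2-SVP and of 7.3 kcal/mol at B3LYP-D3(BJ)/def2-SVP, a shift of +7.4 kcal/mol; the reaction energy's sign turns between the two levels. Within the class, over 99 counted steps, shifts run from +6.4 kcal/mol to +11.7 kcal/mol in eight cases of ten, with a median of +8.2 kcal/mol; this step, one of those counted, lies inside that span. With a further step of this class in hand, add 8.2 kcal/mol to its reaction energy at B3LYP/def2-SVP to estimate the one at B3LYP-D3(BJ)/def2-SVP, with a margin of 3.5 kcal/mol (how far that span reaches from its median); the margin is on the shift between the two levels alone, not on how accurate either level is. For this step the rule yields -0.1 kcal/mol plus 8.2 kcal/mol, that is 8.1 kcal/mol; the calculation at B3LYP-D3(BJ)/def2-SVP has 7.3 kcal/mol, a gap of 0.8 kcal/mol, inside the margin.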